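Exam question: for the step `CC1(c2ccco2)C[C:7](=[O+:1][O-:9])C1>>CC1(c2ccco2)C[C:7]2(C1)[O:1][O:9]2`, where along the path does the transition state lie, how high is the barrier, and how does the bond C7-O9 develop on the way to the product?

Answer. One bond has to be made, C7-O9, and no bond has to be broken outright. C7-O1 is drawn double in the reactant `CC1(c2ccco2)C[C:7](=[O+:1][O-:9])C1` and drops to a single bond in the product `CC1(c2ccco2)C[C:7]2(C1)[O:1][O:9]2`. O1 stays joined to C7 and to O9 in both drawings, so the two oxygen atoms remain a connected pair. In the reactant, C7 is a ring carbon of a four-membered carbocycle, and the carbon across that ring from C7 bears a methyl group and a furan ring, a five-membered ring with one oxygen atom. O1 sits on C7 with a formal positive charge, and O9 is the terminal oxygen on O1 with a formal negative charge. In the product, C7, O1 and O9 make a three-membered ring, so C7 becomes a spiro centre shared by the three-membered ring and the four-membered ring. The methyl group, the furan ring and the two methylene groups keep their connections in both drawings. The step drawn here, read from left to right, is a closure of a carbonyl oxide to a dioxirane.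

The drawings give the connections; they leave the energies and the place of the transition state open. Throughout, energies are given in electronic energy at B3LYP-D3(BJ)/def2-SVP in the gas phase and a barrier is counted from the minimum at the reactant end of the path, unless something else is named. For the bonds, the charges are IAO charges and the bond orders are of Wiberg's kind, in the IAO basis.

The path has a single stage. Where does the transition state lie? The transition state is reached at 2% of the stretch of the path in which the bonds change. How far has C7-O9 come at that saddle point? Early or late is judged here by the bond order: the forming bond has come 6% of its way at the transition state (early under 40%, late over 60%), which makes it early; the place on the way, in per cent of the stretch, is a second measure. How high is the barrier? The climb comes out as a 20.8 kcal/mol barrier above the minimum at the reactant end of the path, in electronic energy at B3LYP-D3(BJ)/def2-SVP in the gas phase, beside an 18.1 kcal/mol barrier above the minimum at the reactant end of the path, in electronic energy at ωB97M-V/def2-TZVP//B3LYP-D3(BJ)/def2-SVP in the gas phase.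

Along the path, the pair of atoms to watch is C7 and O9. 27% of the way along the stretch of the path in which the bonds change, the electronic energy at B3LYP-D3(BJ)/def2-SVP in the gas phase lies 17.9 kcal/mol above the minimum at the reactant end of the path; C7-O9 measures 1.88 Å (bond order 0.52). At what place on the stretch does C7-O9 pass the midpoint of its change? C7-O9 reaches half of its change at 40% of the stretch of the path in which the bonds change.

Once more the pair to look at is C7 and O9. 93% of the way along the stretch of the path in which the bonds change, the electronic energy at B3LYP-D3(BJ)/def2-SVP in the gas phase lies 8.6 kcal/mol below the minimum at the reactant end of the path; C7-O9 measures 1.49 Å (bond order 0.88). The point at 93% of that stretch is not the path's end: its energy stands 13.3 kcal/mol above the minimum at the product end of the path. For the step as drawn, the calculation finds a reaction energy of -21.9 kcal/mol between the minima at the two ends of the path, in electronic energy at B3LYP-D3(BJ)/def2-SVP in the gas phase.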